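Start with what the forecaster could see: the two structures, the bonds that change, the level, the medium and what was asked. What could it not see? Any number of the calculation. So put yourself in that seat and read the drawing as it did.

Here is the step, with labels on the reacting atoms: `[CH2:3]=[NH+:8][CH2-:1].CN(C)/[CH:6]=[CH:5]/C=O>>CN(C)[C@H:6]1[CH2:3][NH:8][CH2:1][C@@H:5]1C=O`.

The step drawn here, read from left to right, is a 1,3-dipolar cycloaddition of an azomethine ylide to an alkene.

Partner A is `[CH2:3]=[NH+:8][CH2-:1]`, which bears C1, C3 and N8, and partner B is `CN(C)/[CH:6]=[CH:5]/C=O`, which bears C5 and C6.

Look at partner A. N8 stands between C1 and C3, with a formal plus on N8 and a formal minus on C1. Now look at partner B. It carries a dimethylamino group on C6 and a formyl group on C5, and C6-C5 is its double bond. You can read the rest off the labels. C3-C6 and C1-C5 form, and a ring of five atoms closes. C6-C5 drops to a single bond, and so does C3-N8.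

What would somebody conclude from these drawings alone? The forecaster reasoned that partner A was a high-energy, strongly nucleophilic dipole, and that the addition should be intrinsically fast. It thought that the amino group and the aldehyde would stabilise the alkene, which should blunt its reactivity. The forecaster concluded that the reactivity of partner A should still keep the barrier low.

And the two new bonds? The forecaster reasoned that donation from the nitrogen would push density onto C5 and leave C6 partly positive. It expected the nucleophilic carbon of partner A to bond to C6 first, so C3-C6 should be the shorter distance at the transition state and C1-C5 should lag. The forecaster expected an early transition state because the barrier should be low and the reaction strongly exothermic.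

Now turn to the calculation. The path you are following is the exo one, with the formyl group s-cis to the C6-C5 double bond, and its reacting atoms form a ring of five at the transition state. Before any energy, you need the ground rules.

The level is ωB97M-V/def2-TZVP//B3LYP-D3(BJ)/def2-SVP in the gas phase, the energies are given in electronic energy and a barrier is counted from the separated molecules, unless something else is named.

How high is the climb once the two partners have met? The calculation arrives at a barrier that comes to 4.9 kcal/mol in electronic energy above the complex of the two partners at ωB97M-V/def2-TZVP//B3LYP-D3(BJ)/def2-SVP in the gas phase. And from the separated molecules? Here you have a barrier that comes to -0.8 kcal/mol in electronic energy above the separated molecules at ωB97M-V/def2-TZVP//B3LYP-D3(BJ)/def2-SVP in the gas phase.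

The blind forecast of 9.0 kcal/mol for the barrier in electronic energy above the separated molecules at ωB97M-V/def2-TZVP//B3LYP-D3(BJ)/def2-SVP in the gas phase proved 9.8 kcal/mol too high.

Counted from the separated molecules this barrier is negative: the two first bind to a complex 5.7 kcal/mol below them, and the saddle point still lies below where they started.

What lies between the two sides of the drawn reaction? You are looking at a reaction energy of -58.8 kcal/mol in electronic energy between the separate, relaxed molecules of the two sides at ωB97M-V/def2-TZVP//B3LYP-D3(BJ)/def2-SVP in the gas phase.

Next, which orbitals face each other? Partner A brings the HOMO of partner A at -4.3 eV at B3LYP-D3(BJ)/def2-SVP and the LUMO of partner A at 0.1 eV at B3LYP-D3(BJ)/def2-SVP. Partner B brings the HOMO of partner B at -5.8 eV at B3LYP-D3(BJ)/def2-SVP and the LUMO of partner B at -0.8 eV at B3LYP-D3(BJ)/def2-SVP. Set these side by side, one partner's filled orbital against the other's empty one. The gap from the HOMO of partner A to the LUMO of partner B at B3LYP-D3(BJ)/def2-SVP, 3.5 eV, is smaller than the gap from the HOMO of partner B to the LUMO of partner A at B3LYP-D3(BJ)/def2-SVP, 5.9 eV.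

Does any charge move between the partners on the way to the saddle point? You need one convention to answer that.

The charges are IAO charges and the bond orders are of Wiberg's kind, in the IAO basis, at B3LYP-D3(BJ)/def2-SVP.

The answer is yes: partner A has given up 0.21 e of charge at the transition state, and partner B has taken up 0.21 e of charge at the transition state.

Now to the geometry of the saddle point, one new bond at a time. The optimised structure has C3-C6 measuring 2.19 Å at the transition state.

The forecast of 2.15 Å for C3-C6 proved 0.04 Å too short, which counts as a hit.

Now the other new bond: the same structure has C1-C5 measuring 2.73 Å.

The forecast of 2.45 Å for C1-C5 proved 0.28 Å too short.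

And when the ring has closed? There you find C3-C6 measuring 1.56 Å at the product end of the path and C1-C5 measuring 1.58 Å.

Lengths are one measure, and bond orders are another. The two new bonds show a C3-C6 bond order of 0.38 at the transition state and a C1-C5 bond order of 0.17. Beside them stand a C3-N8 bond order of 1.26, a C6-C5 bond order of 1.35 and an N8-C1 bond order of 1.41.

How far along does that put each new bond? C3-C6 has made 36% of its change in bond order, and C1-C5 has made 17% of its change in bond order. On average the two forming bonds stand at 26% of their change in bond order. The same structure carries a synchronicity of 0.63 at the transition state.

So where on the path does the saddle point stand? The blind forecast that the transition state would be early holds: the saddle point is early.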